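The question is how high the barrier of the step `CC[C:6](=O)[O:1]/[CH:8]=[N:7]/C1OCCO1>>CC[C:6](=O)[N:7](C1OCCO1)[CH:8]=[O:1]` stands, how long the two reacting bonds are at its transition state, and what kind of transition state it is.

The forecaster reasoned at first sight that C6 would move from O1 to N7 within one molecule. It reasoned that N7 would attack C6 while O1 departed from C6 in the same step. The forecaster expected C8-N7 to drop to a single bond as C8-O1 rose to a double bond. For the barrier, the forecaster mistakenly judged that the lone pair on N7 would be partly tied into the imine, though that lone pair lies in the imine's plane, orthogonal to the π bond. It thought that the carbonyl on C6 would be only weakly activated. The forecaster thought that the ring carbon on N7 would give no strong electronic help. It argued that the cyclic arrangement through C8 would force poor angles of attack and departure. That arrangement was expected to raise the barrier above that of an open-chain addition to a carbonyl. Against this the forecaster reasoned that the step should run strongly downhill. It assumed that a concerted path without charge separation would keep the barrier from being extreme.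

For the geometry, the forecaster judged that no strong asymmetry would separate the attacking nitrogen from the departing oxygen. It expected both partial bonds to be long and similar in length. It reasoned that the larger nitrogen atom should give an N7-C6 slightly longer than O1-C6. The forecaster assumed that the strong release of energy would pull the transition state slightly toward the reactant side. It concluded that the transition state should be central.

Now to the structures as drawn. In the reactant, C6 carries the ethyl group and a carbonyl oxygen and is bonded to O1. O1 is bonded to C8, and C8 is doubly bonded to N7. The reactant and the product both carry a five-membered ring with two oxygen atoms. In the product, N7 is bonded to C6, to C8 and to that ring, and C8 is doubly bonded to O1. N7-C6 forms and O1-C6 breaks.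

As drawn, from left to right, this step is a Mumm rearrangement.

Here the level is ωB97M-V/def2-TZVP//B3LYP-D3(BJ)/def2-SVP in the gas phase, energies are told in electronic energy and a barrier is measured from the reactant at its lowest located minimum, save where something else is named. For the step as a whole the calculation gives a reaction energy of -12.2 kcal/mol between the reactant and the product, each at its lowest located minimum, in electronic energy at ωB97M-V/def2-TZVP//B3LYP-D3(BJ)/def2-SVP in the gas phase. The saddle point between the two ends has a single imaginary frequency of 355i cm-1. In the calculation, on the geometries optimised at B3LYP-D3(BJ)/def2-SVP, the saddle point's and those of the minima on both sides, the barrier in electronic energy above the reactant at its lowest located minimum in the gas phase comes to 20.9 kcal/mol at B3LYP-D3(BJ)/def2-SVP, 21.2 kcal/mol at B3LYP-D3(BJ)/def2-TZVP, 25.3 kcal/mol at M06-2X/6-311+G(d,p), 23.4 kcal/mol at ωB97X-D/def2-SVP and 23.4 kcal/mol at ωB97M-V/def2-TZVP. The blind forecast of 28.0 kcal/mol for the barrier in electronic energy above the reactant at its lowest located minimum at ωB97M-V/def2-TZVP//B3LYP-D3(BJ)/def2-SVP in the gas phase lies 4.6 kcal/mol over the calculated value.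

Next come the two reacting bonds. The forming bond spans N7-C6 at 1.42 Å at the product end of the path and N7-C6 at 1.94 Å at the transition state. On the length of the forming bond, the forecast of 1.92 Å for N7-C6 is 0.02 Å shorter than the calculated value and counts as a hit. The breaking bond spans O1-C6 at 1.41 Å at the reactant end of the path and O1-C6 at 1.81 Å at the transition state. The forecast of 1.84 Å for O1-C6 is 0.03 Å longer than the calculated value and counts as a hit. Of the stretching of the two forming and breaking bonds in the imaginary mode, N7-C6 makes up 42%, and of the stretching of the two forming and breaking bonds in the imaginary mode, O1-C6 makes up 58%.

The charges are IAO charges and the bond orders are of Wiberg's kind, in the IAO basis, at B3LYP-D3(BJ)/def2-SVP. On the oxygen the charges are -0.32 e on O1 at the reactant end of the path and -0.42 e on O1 at the transition state. On the nitrogen they are -0.36 e on N7 at the reactant end of the path and -0.34 e on N7 at the transition state. On the acyl carbon they are 0.53 e on C6 at the reactant end of the path and 0.50 e on C6 at the transition state.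

How far have the bonds come at the saddle point? The optimised structure has N7-C6 with a bond order of 0.39 and O1-C6 with a bond order of 0.45. Around C8 it has C8-O1 with a bond order of 1.36 and C8-N7 with a bond order of 1.55. N7-C6 has made 36% of its change in bond order, and O1-C6 has made 52% of its change in bond order. On average the two forming and breaking bonds stand at 44% of their change in bond order. The blind forecast that the transition state would be central holds: this is a central transition state.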